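Start with what the forecaster had on the desk: the structures, the bonds that change, the level, the medium and the question asked. It had no number from the calculation, so you should put yourself in the same seat and look only at the drawing. Here is the step: `CC(=O)O[C:6]1=[CH:4][S:9][C:2](C)(C)[CH:3]=[CH:1]1>>CC(=O)O/[C:6]([CH:4]=[S:9])=[CH:1]/[CH:3]=[C:2](C)C`.

The step drawn here, read from left to right, is a six-electron ring opening of a 2H-thiopyran, in which the bond from sulfur to the saturated ring carbon breaks, to an open-chain thiocarbonyl compound with a cis middle double bond.

Read the left side with me. The ring has six atoms, in the order S9, C2, C3, C1, C6 and C4, and C4 closes back onto S9. C2 is the saturated ring carbon and carries two methyl groups. C6 carries the ester group through its oxygen. In the ring, C6-C4 and C3-C1 are drawn double. Now read the right side. S9-C2 breaks, and the chain that remains is drawn with S9-C4, C1-C6 and C2-C3 double, and with C3-C1 and C6-C4 single.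

What would you say from that alone? The forecaster reasoned that the new carbon-sulfur double bond would be a weak pi bond compared with the ring bond being lost. It reasoned that the opening would therefore be markedly uphill. The forecaster judged that a strongly uphill step should have its transition state displaced toward the product. It expected S9-C2 to be much elongated there and the carbon-sulfur double bond to be largely formed. That should make the transition state late. The forecaster thought the two methyl groups on C2 should lower the barrier, because that carbon would become planar and alkene-like as the bond stretched. The forecaster judged that the ester group on C6 would do little to the breaking bond. It expected a barrier above that of the corresponding oxygen ring. It guessed one figure for the barrier and one for the S9-C2 distance at the transition state.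

Now turn to the calculation. The level is ωB97M-V/def2-TZVP//B3LYP-D3(BJ)/def2-SVP in the gas phase, the energies are given in free energy (low modes after Grimme, 1 atm) and a barrier is counted from the reactant at its lowest located minimum, unless something else is named.

What kind of point do you have at the top of the path? The optimised saddle point has a single imaginary frequency of 270i cm-1. Along the path the bonds change in one stage.

How high is the climb? The calculation gives a 28.9 kcal/mol barrier at ωB97M-V/def2-TZVP//B3LYP-D3(BJ)/def2-SVP in the gas phase, in free energy (low modes after Grimme, 1 atm), above the reactant at its lowest located minimum. The blind forecast of 32.0 kcal/mol for the barrier in free energy (low modes after Grimme, 1 atm) above the reactant at its lowest located minimum at ωB97M-V/def2-TZVP//B3LYP-D3(BJ)/def2-SVP in the gas phase lies 3.1 kcal/mol over the calculated value.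

And what about the two ends of the step? Across the whole step, the computed figure is a reaction energy of 14.6 kcal/mol at ωB97M-V/def2-TZVP//B3LYP-D3(BJ)/def2-SVP in the gas phase, in free energy (low modes after Grimme, 1 atm), between the reactant and the product, each at its lowest located minimum.

Next comes the bond that breaks. The path starts from an S9-C2 distance of 1.87 Å at the reactant end of the path and arrives at an S9-C2 distance of 2.64 Å at the transition state. The forecast of 2.40 Å for S9-C2 is 0.24 Å shorter than the calculated value.

Let us look at the electrons on the two atoms of that bond. The charges are IAO charges and the bond orders are of Wiberg's kind, in the IAO basis, at B3LYP-D3(BJ)/def2-SVP. The starting structure has S9 with a charge of 0.17 e at the reactant end of the path and C2 with a charge of -0.01 e. The saddle point has S9 with a charge of -0.06 e at the transition state and C2 with a charge of 0.13 e.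

How far have the bonds come? The breaking bond stands at a bond order of 0.29 for S9-C2, and S9-C2 stands at 73% of its change in bond order. On the three bonds drawn double on the right side, the saddle point has a bond order of 1.54 for S9-C4, a bond order of 1.44 for C2-C3 and a bond order of 1.39 for C1-C6. On the two ring bonds drawn double on the left side, you find a bond order of 1.39 for C3-C1 and a bond order of 1.35 for C6-C4. As to where the saddle point lies on the path, the blind forecast that the transition state would be late holds: this is a late transition state.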